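The forecaster thought at once of a four-centre exchange: dihydrogen laid against a carbon-oxygen single bond with no catalyst to help. The reactants are `[H]/N=C(/C)[O:8][C:2](N)=O` and `[H][H]`, and the products are `[H]/N=C(/C)[OH:8]` and `N[CH:2]=O`. Reading the drawn structures, four bonds change. C2-Ha forms and O8-Hb forms. Hb-Ha breaks and O8-C2 breaks. The four reacting atoms make a ring of four at the transition state. C2 carries a carbonyl oxygen and an amino group on both sides of the arrow, and O8 stays bonded to the imine carbon throughout.

The forecaster pictured Hb as proton-like and Ha as hydride-like. It reasoned that the carbonyl group would make C2 able to accept the hydride-like hydrogen, and that the amino group on C2 would feed electron density into the carbonyl and so make that transfer more costly. The forecaster thought that O8 should accept a proton readily enough, and that the departing fragment should be a good leaving group since its charge could spread over three atoms. Even so, the forecaster argued that swapping two strong single bonds in a square arrangement should be very expensive, since dihydrogen would offer nothing to interact with until it was stretched. The barrier was therefore expected to be very large.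

On the position of the transition state, the forecaster reasoned that the bonds made and the bonds lost should roughly balance in energy, so it expected a transition state that was central. The forecaster pictured the hydrogen-hydrogen bond there as considerably stretched, and it thought that the forming carbon-hydrogen bond would still be long.

Now to what the calculation gives, geometry first. The saddle point shows lengths of 1.62 Å for C2-Ha and 1.38 Å for O8-Hb and 0.91 Å for Hb-Ha and 1.99 Å for O8-C2 at the transition state. To put those distances on a common scale one needs bond orders, and here by bond order is meant the Wiberg bond order in the IAO basis, by charge the IAO charge, at B3LYP-D3(BJ)/def2-SVP on the data set's geometries. For the two forming bonds, the bond order of C2-Ha at the transition state, 0.27, and that of O8-Hb, 0.29, are about the same. For the two breaking bonds, the bond order of Hb-Ha at the transition state, 0.49, is larger than that of O8-C2, 0.34. Expressed as shares of each bond's own change: C2-Ha has made 30% of its change in bond order at the transition state, and O8-Hb has made 34% of its change in bond order. On the breaking side, Hb-Ha has made 51% of its change in bond order, and O8-C2 has made 66% of its change in bond order. Setting the carbon-oxygen bond against each forming bond, at the transition state, C2-Ha is less advanced than O8-C2, and at the transition state, O8-Hb is less advanced than O8-C2. As an overall figure, the four forming and breaking bonds have made 45% of their change in bond order on average at the transition state.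

The charges speak to the picture of an unevenly split dihydrogen. The calculation gives -0.08 e on Ha and 0.21 e on Hb. On the two heavy atoms of the ring it gives -0.54 e on O8 and 0.54 e on C2.

Then the energies. A word on conventions: what follows is electronic energy at B3LYP-D3/TZVP in the gas phase wherever nothing else is named, with each barrier counted from the separate reactants, each as the data set optimised it on its own. The RGD1 data set gives the energies, at B3LYP-D3/TZVP; ours, on the set's geometries, are the bond orders and charges, at B3LYP-D3(BJ)/def2-SVP; the set assigned the saddle point to this reaction with a trained classifier, and it reports no path followed from it at a DFT level. For the forward direction the calculation gives a barrier of 62.8 kcal/mol in electronic energy at B3LYP-D3/TZVP in the gas phase (above the separate reactants, each as the data set optimised it on its own). Between the two sides it gives a reaction energy in electronic energy at B3LYP-D3/TZVP in the gas phase (between the molecules of the two sides, each as the data set optimised it on its own) that comes to -13.8 kcal/mol. At this level, the calculation puts the reaction further downhill than the rough balance that the forecaster expected between bonds made and bonds lost. For the way back it gives a 76.6 kcal/mol reverse barrier in electronic energy at B3LYP-D3/TZVP in the gas phase (above the separate products, each as the data set optimised it on its own).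

That leaves the verdicts, item by item. On the height of the barrier: the blind forecast of 85.0 kcal/mol for the barrier in electronic energy at B3LYP-D3/TZVP in the gas phase (above the separate reactants, each as the data set optimised it on its own) came out 22.2 kcal/mol too high. On where the transition state lies: the blind forecast that the transition state would be central holds: the transition state is central. On the forming carbon-hydrogen bond: the blind forecast of 1.40 Å for C2-Ha at the transition state came out 0.22 Å too short. On the hydrogen-hydrogen bond: the forecast of 1.02 Å for Hb-Ha came out 0.11 Å too long, which counts as a hit. A second calculation, at the more reliable ωB97M-V/def2-TZVP//B3LYP-D3(BJ)/def2-SVP and with each molecule at its lowest located minimum, gives this step a forward barrier of 71.3 kcal/mol.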